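The forecaster pictured a hydrogen handed from one carbonyl carbon to another while an oxygen closes onto the carbon that gives it up. The forecaster reasoned that nothing beyond the two partners would be there to polarise either carbonyl group. It reasoned that the four reacting atoms would have to form a tight cycle, and that a neutral amide oxygen should be a poor nucleophile toward a neutral aldehyde carbon. The forecaster concluded that the barrier should be that of an uncatalysed bimolecular hydride shift through a four-centre arrangement. For the geometry, the forecaster expected the hydrogen to lie roughly between the two carbons. It expected the forming bond to hydrogen to be a little longer than the breaking one, because an exothermic step should shift the saddle point toward the reactants. The forecaster held that the reorganisation of the heavy atoms would keep the transition state central.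

The structures as drawn are these. The reactants are the three-membered ring lactam `C1N[C:2]1=[O:9]` and formaldehyde `O=[CH2:7]`, and the single product is the formate ester `O=[CH:7][O:9][CH:2]1CN1`. Between the reactants and the product, C2-H7 forms, C7-O9 forms, and C7-H7 breaks. The carbonyl bond C2-O9 drops to a single bond. The reacting atoms H7, C2, O9 and C7 make up a ring of four atoms at the saddle point.

In geometry, the calculation gives C2-H7 at 1.36 Å and C7-O9 at 1.88 Å and C7-H7 at 1.38 Å at the transition state. A word on terms comes next: by bond order is meant the Wiberg bond order in the IAO basis, by charge the IAO charge, at B3LYP-D3(BJ)/def2-SVP on the data set's geometries. Around the hydrogen the calculation gives a C2-H7 bond order of 0.42 at the transition state and a C7-H7 bond order of 0.41. On the two forming bonds, the bond order of C2-H7 at the transition state, 0.42, and that of C7-O9, 0.40, are about the same. The carbonyl bond of the lactam keeps a C2-O9 bond order of 1.25 at the transition state. On how far each bond has come: C2-H7 stands at 46% of its change in bond order, C7-O9 stands at 36% of its change in bond order, and C7-H7 stands at 55% of its change in bond order. Over the whole set, the three forming and breaking bonds have made 46% of their change in bond order on average. The transferred atom appears as H7 with a charge of 0.07 e, beside O9 with a charge of -0.51 e.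

The question of height needs a convention: barriers are counted from the separate reactants, each as the data set optimised it on its own; unless something else is named they are given in electronic energy, in the gas phase, at B3LYP-D3/TZVP. The energies are the RGD1 data set's own, at B3LYP-D3/TZVP; the set assigned the saddle point to this reaction with a trained classifier and reports no path followed from it at a DFT level; bond orders and charges are ours, at B3LYP-D3(BJ)/def2-SVP on the data set's geometries. For the forward step the calculation gives a barrier of 42.9 kcal/mol in electronic energy at B3LYP-D3/TZVP in the gas phase (above the separate reactants, each as the data set optimised it on its own). For the balance of the two sides it gives a reaction energy of -27.5 kcal/mol in electronic energy at B3LYP-D3/TZVP in the gas phase (between the molecules of the two sides, each as the data set optimised it on its own). The way back from the formate ester has a 70.4 kcal/mol reverse barrier in electronic energy at B3LYP-D3/TZVP in the gas phase (above the product as the data set optimised it on its own).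

The verdicts can now be taken item by item. On the height: the blind forecast of 40.0 kcal/mol for the barrier in electronic energy at B3LYP-D3/TZVP in the gas phase (above the separate reactants, each as the data set optimised it on its own) came out 2.9 kcal/mol too low. On the forming bond to hydrogen: the blind forecast of 1.38 Å for C2-H7 at the transition state came out 0.02 Å too long, which counts as a hit. On the breaking bond to hydrogen: the forecast of 1.28 Å for C7-H7 came out 0.10 Å too short, which counts as a hit. On the position of the saddle point: the blind forecast that the transition state would be central holds: the transition state is central.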